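`O=C1C=C(Cl)C(=O)[CH:2]=[CH:10]1.C[C:9](=[O:6])[O:8][OH:11]`
`O=C1C=CC(=O)[CH:5]=[C:1]1Cl.C[C:9](=[O:6])[O:8][OH:11]`

Look at what is drawn before you think about any energy. `O=C1C=CC(=O)C(Cl)=C1` is a six-membered ring with two carbonyl groups and two ring double bonds, and each double bond has a carbonyl carbon on both sides. The bond C2-C10 carries a hydrogen on each carbon. The bond C1-C5 carries the chlorine on C1 and a hydrogen on C5. The partner is `C[C:9](=[O:6])[O:8][OH:11]`, where O8 is joined to the terminal oxygen O11, O11 carries H11, and O6 is the carbonyl oxygen.

So where is the fork? Both paths hand O11 to the ring, and they part over which double bond receives it. Path 1 runs as `O=C1C=C(Cl)C(=O)[CH:2]=[CH:10]1.C[C:9](=[O:6])[O:8][OH:11]>>O=C1C=C(Cl)C(=O)[C@H:2]2[C@@H:10]1[O:11]2.C[C:9]([OH:6])=[O:8]`: C10-O11 and C2-O11 form, closing an epoxide across C2 and C10. Path 2 runs as `O=C1C=CC(=O)[CH:5]=[C:1]1Cl.C[C:9](=[O:6])[O:8][OH:11]>>O=C1C=CC(=O)[C@@H:5]2[C@@:1]1(Cl)[O:11]2.C[C:9]([OH:6])=[O:8]`: C1-O11 and C5-O11 form, and the epoxide carries the chlorine on C1. At the acid end each path looks alike: H11-O6 forms, O11-H11 breaks and O11-O8 breaks. Three bonds form on each path and two break.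

What would you expect from the structures alone? The forecaster reasoned that the double bond would act as the nucleophile toward the weak oxygen-oxygen bond. The forecaster judged that the chlorine on C1 would be the deciding group. It reasoned that inductive withdrawal would pull electron density out of the C1-C5 pi bond. It thought that lone-pair donation from the chlorine would be too weak to compensate. The forecaster expected that chlorine on a reacting carbon would also stand in the way of the approaching acid. The forecaster expected that path 1 would have the lower barrier. It judged that the gap would arise mostly from electronic deactivation by the chlorine, with a smaller contribution from its position. The forecaster also guessed a size for that gap.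

The level is ωB97M-V/def2-TZVP//B3LYP-D3(BJ)/def2-SVP in the gas phase and the energies are given in electronic energy, unless something else is named; a barrier is counted from the separated molecules. On the order of the two barriers, the blind forecast that path 1 would have the lower barrier holds: the barrier in electronic energy above the separated molecules at ωB97M-V/def2-TZVP//B3LYP-D3(BJ)/def2-SVP in the gas phase on path 2, 31.4 kcal/mol, is higher than that on path 1, 29.7 kcal/mol. The blind forecast of 3.0 kcal/mol for the gap by which path 1 would lie below the other, both barriers taken in electronic energy above the separated molecules at ωB97M-V/def2-TZVP//B3LYP-D3(BJ)/def2-SVP in the gas phase, came out 1.3 kcal/mol too large, which counts as a hit.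

Now you can walk each path to its saddle point. By bond order is meant the Wiberg bond order in the IAO basis, at B3LYP-D3(BJ)/def2-SVP. On path 1 both ring carbons carry a hydrogen, and O11 must bond to each. How far has it come? C10-O11 stands at 42% of its change in bond order at the transition state of path 1, and C2-O11 stands at 38% of its change in bond order. And the bond that has to break, O11-O8? O11-O8 is further along than H11-O6 at the transition state of path 1, and at the transition state of path 1, O11-H11 is less advanced than O11-O8.

Turn to path 2. Here C1 is the carbon with the chlorine and C5 the carbon with the hydrogen, so keep the two apart as you read. C1-O11 stands at 24% of its change in bond order at the transition state of path 2, and C5-O11 stands at 51% of its change in bond order. What about O11-O8 here? At the transition state of path 2, O11-O8 and C5-O11 are about equally far along, and at the transition state of path 2, O11-O8 is further along than C1-O11.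

Where does that leave the fork? Path 1 is favoured over path 2, of the paths computed, and the barrier in electronic energy above the separated molecules at ωB97M-V/def2-TZVP//B3LYP-D3(BJ)/def2-SVP in the gas phase of path 2 lies 1.7 kcal/mol above that of path 1.

What sets the two transition states apart? Start with what they share: the two paths are about the same in the mean share of their change in bond order that the several forming and breaking bonds have made and the share of its change in bond order that O11-O8 has made, all at the transition state. As for their place on the path, the transition state is early in both paths. Now take the transfer of H11 from O11 to O6: the share of its change in bond order that H11-O6 has made at the transition state of path 2, 18%, is smaller than that at the transition state of path 1, 26%, and the share of its change in bond order that O11-H11 has made at the transition state of path 2, 17%, is smaller than that at the transition state of path 1, 25%. And how even is the bond change across each saddle point? The synchronicity at the transition state of path 2, 0.71, is smaller than that at the transition state of path 1, 0.85.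

Now look past the saddle points, to the two epoxides and the acid they leave behind: the reaction energy in electronic energy between the separate, relaxed molecules of the two sides at ωB97M-V/def2-TZVP//B3LYP-D3(BJ)/def2-SVP in the gas phase on path 1, -43.7 kcal/mol, and that on path 2, -43.5 kcal/mol, are about the same. One last look at the two transition states: the barrier in electronic energy above the separated molecules at B3LYP-D3(BJ)/def2-SVP in the gas phase on path 1, 17.7 kcal/mol, and that on path 2, 17.5 kcal/mol, are about the same.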